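How high a price does the phthalimide oxyl pay to take on this substrate? The reaction as drawn is `CCC(C)(CC)C(=O)O[C@@H]1[C@H]2C(=C[C@H](C)[CH2:5]1)C=C[C@H](C)[C@@H]2CC[C@@H]1C[C@@H](O)CC(=O)O1.O=C1c2ccccc2C(=O)[N:7]1[O:9]>>CCC(C)(CC)C(=O)O[C@@H]1[C@H]2C(=C[C@H](C)[CH:5]1)C=C[C@H](C)[C@@H]2CC[C@@H]1C[C@@H](O)CC(=O)O1.O=C1c2ccccc2C(=O)[N:7]1[OH:9]`. This is a hydrogen atom transfer to the phthalimide N-oxyl radical.

Read the two sides atom by atom. C5 is a ring carbon with two hydrogens, and H5 is the one drawn as moving. C5-H5 breaks and H5-O9 forms. On the right, O9 on N7 carries H5, and C5 is left as a carbon radical with one hydrogen. What stands around C5? One neighbour is the ring carbon that bears the ester oxygen, the other is the ring carbon that bears a methyl group, and the ring's carbon-carbon double bond sits one atom beyond that methyl-bearing carbon. The lactone and its hydroxyl group hang on a side chain, untouched in the drawing.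

With H5 shared between C5 and O9, how long are the two bonds? The computation gives C5-H5 of length 1.09 Å at the path's start and lengths of 1.19 Å for H5-O9 and 1.34 Å for C5-H5 at the saddle. On the oxygen side, the comparison figure is H5-O9 at 0.98 Å at the path's end.

N7-O9 is drawn single on both sides. How does its length respond? The computed values are N7-O9 at 1.25 Å in the path's first minimum, N7-O9 at 1.33 Å at the saddle point and N7-O9 at 1.36 Å at the end of the path.

Now the cost. For the energies, the zero is the complex of both partners, with gas-phase free energy (1 atm, 298 K, low modes treated after Grimme). Both energies and geometries are those of OrbMol v2, a neural network potential. The potential stands in for ωB97M-V/def2-TZVPD. A small network taught on similar steps at the potential's target DFT level corrected the electronic energies. Moving H5 across to O9 takes a 21.7 kcal/mol barrier. And where does the step come to rest? It closes with a 17.1 kcal/mol reaction energy, between the path's two minima, with the products still together as one complex. The barrier is counted from a single conformer and arrangement of the partners, and a lower one may exist. The thermal terms were taken from the uncorrected potential.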